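Start with the bonds that have to be made and broken in `C1CC1[C:2]#[N+:9][O-:7].CS[CH:3]=[CH2:1]>>CS[C@H:3]1[O:7][N:9]=[C:2](C2CC2)[CH2:1]1`. The step drawn here, read from left to right, is a 1,3-dipolar cycloaddition of a nitrile oxide to an alkene.

What do you have on the left? One molecule is the nitrile oxide, a chain of three atoms: C2, N9 and O7. C2 is triple-bonded to N9, N9 carries the formal plus charge, and O7, singly bonded to N9, carries the formal minus charge. A cyclopropyl group sits on C2, and you can see that this three-membered ring of carbons stays untouched in the step. The other molecule is methyl vinyl sulfide. Its double bond runs between C1 and C3. C1 is the bare methylene end, with two hydrogens. C3 bears one hydrogen and the sulfur, and the sulfur carries a methyl group.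

Which ends meet? Read the labels. C2-C1 forms, so the carbon of the nitrile oxide joins the methylene end. O7-C3 forms, so the oxygen joins the carbon that bears sulfur. And what breaks? No bond breaks outright. C2-N9 drops to a double bond, and C1-C3 drops to a single bond. At the saddle point the reacting atoms C1, C2, N9, O7 and C3 form a ring of five atoms.

The product holds a new five-membered ring, and N9 and O7 carry no formal charge. C2 keeps the cyclopropyl group, C3 keeps the methylthio group and its hydrogen and is a stereocentre as drawn, and C1 is a ring methylene between them.

Both barriers are electronic energies in the gas phase, counted from the separated molecules, on geometries from B3LYP-D3(BJ)/def2-SVP. This step's barrier reads 13.0 kcal/mol at M06-2X/def2-TZVP and 10.6 kcal/mol at ωB97M-V/def2-TZVP, a move by -2.4 kcal/mol. Among the 1,453 steps of its class computed alike the median move is -3.1 kcal/mol; between -3.7 kcal/mol and -2.2 kcal/mol lie eight of ten: this step lies inside that span. Add the class's median to a barrier at M06-2X/def2-TZVP: in eight of ten or more of these steps the sum lay within 0.9 kcal/mol of the barrier at ωB97M-V/def2-TZVP; on a next step of the class allow for as much. For this step too the sum came within the allowance: 9.9 kcal/mol, 0.7 kcal/mol from its barrier at ωB97M-V/def2-TZVP.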